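Let us start with what stands on the board: `CCC[C:4]#[N+:7][CH-:8][C:9](C#N)=[CH2:6]>>CCC[C:4]1=[N:7][CH:8]=[C:9](C#N)[CH2:6]1`. On the left, C4 carries a propyl chain and is triply bonded to N7, which bears the formal plus charge. N7 is joined to C8, a carbon with one hydrogen and the formal minus charge. C8 is bonded to C9, which holds the cyano group, and C9 is double-bonded to C6, a methylene end. On the right, the propyl chain and the cyano group are still in place, now on a five-membered ring.

The step drawn here, read from left to right, is a 1,5-electrocyclisation of a C-vinyl nitrile ylide.

We count one bond that forms, C4-C6, and none drawn as breaking. The others shift as drawn: C4-N7 goes from triple to double, C9-C6 drops to a single bond, and C8-C9 rises to a double bond.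

Bond orders are Wiberg bond orders in the IAO basis and charges are IAO charges, at B3LYP-D3(BJ)/def2-SVP. So what do we want to know about the saddle point? How far apart are the two ends of the new bond, and how far has the rest of the chain moved?

The calculation has C4-C6 at 2.44 Å at the transition state, against C4-C6 at 1.51 Å at the product end of the path. The new bond carries a bond order of 0.33 for C4-C6 at the transition state, and C4-C6 stands at 25% of its change in bond order. Along the chain we find a bond order of 1.28 for C8-C9, a bond order of 1.95 for C4-N7 and a bond order of 1.50 for C9-C6. The link between the nitrogen and its neighbouring carbon is drawn single on both sides, and it shows a bond order of 1.39 for C8-N7.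

Where does this place the saddle point on the path? This is an early transition state, and the path runs in one stage.

Is charge moving at the two ends of the new bond? One end has 0.01 e on C4 at the reactant end of the path and 0.08 e on C4 at the transition state. The other end has -0.29 e on C6 at the reactant end of the path and -0.32 e on C6 at the transition state.

Now we can ask how high the climb is and where the step ends. For these energies, the level is ωB97M-V/def2-TZVP//B3LYP-D3(BJ)/def2-SVP in the gas phase, the energies are given in free energy (harmonic, 1 atm) and a barrier is counted from the reactant at its lowest located minimum, unless something else is named. The climb comes out as a barrier of 10.0 kcal/mol at ωB97M-V/def2-TZVP//B3LYP-D3(BJ)/def2-SVP in the gas phase, in free energy (harmonic, 1 atm), above the reactant at its lowest located minimum. The step ends with a reaction energy of -48.9 kcal/mol at ωB97M-V/def2-TZVP//B3LYP-D3(BJ)/def2-SVP in the gas phase, in free energy (harmonic, 1 atm), between the reactant and the product, each at its lowest located minimum.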